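What happens in this step, `C[C:8](O)=[O:6].N[C:5](=O)[OH:4]>>C[C:8](O)([O:6][C:5](N)=O)[OH:4]`, and how much does its barrier depend on the way it is calculated?

Two carbon-oxygen bonds form, a carbon-oxygen bond breaks and a carbon-oxygen double bond becomes a single bond: this step and the other members of its class, steps that start from two molecules, taken from a public data set and computed anew, share this pattern of bonds. Membership goes by the changing bonds and by which of them share an atom, not by what else the molecules bear; the largest member has 10 non-hydrogen atoms.

The bonds to be made are C8-O4 and O6-C5, the bond to be broken is C5-O4, and C8-O6 drops to a single bond. Take the two molecules in turn. On the left stands acetic acid: its carbon C8 carries a methyl group and a hydroxyl group, and O6 is the oxygen doubly bonded to it. Beside it stands carbamic acid: its carbon C5 carries an amino group and a doubly bonded oxygen, and O4 is its hydroxyl oxygen, with a hydrogen on it. O4 passes from C5 to C8 with that hydrogen, while O6 stays on C8 and takes on C5 as well. The atoms C8, O6, C5 and O4 make up a ring of four reacting atoms at the saddle point. Two molecules enter and one comes out. In the product, C8 has four neighbours: the methyl carbon, two hydroxyl oxygens and O6. O6 now bridges C8 and C5, and C5 bears the amino group, its doubly bonded oxygen and O6.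

Gas phase, electronic energies, barriers from the separated molecules; the geometries come from B3LYP-D3(BJ)/def2-SVP. This step's barrier is 53.5 kcal/mol at M06-2X/def2-TZVP and 51.5 kcal/mol at ωB97M-V/def2-TZVP: it moves by -2.0 kcal/mol. Its class, 102 steps computed alike, has a median of -2.1 kcal/mol for that change, with eight of ten from -3.4 kcal/mol to -1.1 kcal/mol: this step lies inside that span. The barrier at ωB97M-V/def2-TZVP of a next step computed alike is estimated by its barrier at M06-2X/def2-TZVP with the class's median added, give or take 1.3 kcal/mol: the sum lay that near in eight of ten or more of the steps counted. Left as it stands, this step's 53.5 kcal/mol at M06-2X/def2-TZVP lies 2.0 kcal/mol from its barrier at ωB97M-V/def2-TZVP; the sum with the median, 51.4 kcal/mol, is 0.1 kcal/mol off, within the allowance. This step is one of the 102 steps counted.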